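The step drawn as `[H]/N=[CH:9]/[C:8](=O)/[C:7](O)=[CH:3]/C>>[H]/N=[CH:9]/[C:7]1(O)[C:8](=O)[CH:3]1C` has four reacting carbons in one open chain, in the order C9, C8, C7, C3, and each bears its own groups. C9 carries a hydrogen and a double bond to a nitrogen that has a hydrogen of its own: it is the carbon of an imine unit. C8 is a carbonyl carbon, with its oxygen doubly bonded, and it is joined to C9 on one side and to C7 on the other. C7 carries a hydroxyl group and a double bond to C3, and C3 carries a hydrogen and a methyl group: these two carbons make up an enol unit. The steps of its class are taken from two public data sets and computed anew: those in which the same pattern of bonds between the same elements forms, breaks and changes in order. Both molecules are neutral as drawn, with no formal charge, and they are isomers: the same atoms stand on both sides of the arrow, and every hydrogen stays on the atom that holds it in the reactant. The changes fall on the carbon skeleton. C8-C9 breaks, and the imine unit is lost from the carbonyl carbon. C7-C9 forms, and that new bond places the imine unit on the carbon that holds the hydroxyl group. C8-C3 forms, a new bond between the carbonyl carbon and the methyl-bearing carbon. C7-C3 drops to a single bond. The link between C7 and C8 is a single bond on both sides. What is new in the product is a three-membered ring of C7, C8 and C3, a cyclopropanone: C7 bears the hydroxyl group and the imine unit, and C3 the hydrogen and the methyl group. At the saddle point the reacting atoms form a ring of four atoms. The geometries come from B3LYP-D3(BJ)/def2-SVP; the barriers, electronic energies in the gas phase, count from the minimum at the reactant end of the path. Between M06-2X/def2-TZVP and ωB97M-V/def2-TZVP this step's barrier moves by +1.0 kcal/mol: from 82.5 kcal/mol to 83.5 kcal/mol. Over 256 steps of the class, computed alike, that change has a median of +0.8 kcal/mol; its middle eight tenths run from -0.4 kcal/mol to +2.1 kcal/mol: this step lies inside that span. Add the class's median to a barrier at M06-2X/def2-TZVP: in eight of ten or more of these steps the sum lay within 1.3 kcal/mol of the barrier at ωB97M-V/def2-TZVP; on a next step of the class allow for as much. For this step too the sum came within the allowance: 83.3 kcal/mol, 0.2 kcal/mol from its barrier at ωB97M-V/def2-TZVP; taken as it is, the barrier at M06-2X/def2-TZVP misses that at ωB97M-V/def2-TZVP by 1.0 kcal/mol; this step is itself among the 256 steps counted.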